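Look at `C[N+:10](=[CH2:5])[C-:4](C#N)[CH:9]=[C:8](C)[CH3:6]>>C[N:10]([CH3:5])/[C:4](C#N)=[CH:9]\[C:8](C)=[CH2:6]` and read off what sits at the reacting atoms. What does C5 carry? It is a methylene end, joined by a double bond to N10, and N10 bears a methyl group and a formal positive charge. Beside N10 stands C4, with a formal negative charge, a cyano group and the vinyl carbons C9 and C8. C8 carries two methyl groups, and C6 is the carbon of one of them, with H6 among its hydrogens. The step drawn here, read from left to right, is a [1,6] shift of hydrogen from a methyl group, cis to the dipole on the far carbon of the vinyl group, to the methylene end of a vinyl azomethine ylide, giving an N-methyl-1-aminodiene. Which bonds change? H6-C6 breaks and H6-C5 forms. N10-C5 drops to a single bond, and so does C8-C9. C9-C4 rises to a double bond, and C6-C8 rises to a double bond. What is new in the product? Every atom is formally neutral, C6 is a methylene end on C8, and N10 bears two methyl groups, C5 being one of them. Counted from the reactant at its lowest located minimum: electronic energies, gas phase, geometries from B3LYP-D3(BJ)/def2-SVP throughout. This step's barrier is 11.0 kcal/mol at B3LYP-D3(BJ)/def2-SVP and 13.5 kcal/mol at B3LYP-D3(BJ)/def2-TZVP: it moves by +2.5 kcal/mol. In its class 127 steps are computed alike, median move +2.2 kcal/mol; the middle eight tenths reach from +1.8 kcal/mol to +2.5 kcal/mol: this step lies at the upper edge of that span. Take what B3LYP-D3(BJ)/def2-SVP gives for the barrier of a next step computed alike, add the class's median, and the result estimates the B3LYP-D3(BJ)/def2-TZVP barrier within an allowance of 0.4 kcal/mol: of the steps counted, eight of ten or more bear that out. This step's own barriers, 11.0 kcal/mol at B3LYP-D3(BJ)/def2-SVP and 13.5 kcal/mol at B3LYP-D3(BJ)/def2-TZVP, differ by 2.5 kcal/mol; the median puts the sum at 13.2 kcal/mol, a distance of 0.3 kcal/mol: within the allowance. This step is one of the 127 steps counted.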